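`[CH:6]#[N+:2][S-:1].CC(C)[C:7]1=[CH:5]CCC1>>CC(C)[C@@:7]12CCC[C@@H:5]1[S:1][N:2]=[CH:6]2`

`[CH:6]#[N+:2][S-:1].c1ccc([C:7]2=[CH:5]CCC2)nc1>>c1ccc([C@:7]23CCC[C@H:5]2[S:1][N:2]=[CH:6]3)nc1`

Each of the two reactions drawn here, read from left to right, is a 1,3-dipolar cycloaddition of a nitrile sulfide to an alkene.

The single change between the two structures is the group on C7 of the alkene: an isopropyl group in the isopropyl member, and in the 2-pyridyl member a 2-pyridyl group, joined through the ring carbon next to the pyridine nitrogen. Both members share one nitrile sulfide, a chain of C6, N2 and S1 with a hydrogen on C6, a triple bond C6-N2, a formal positive charge on N2 and a formal negative charge on S1. The alkene partner in each member is a cyclopentene with the double bond C7-C5, which carries the varied group at C7 and a hydrogen at C5. In both reactions the bonds C6-C7 and S1-C5 form, and no bond breaks. C7-C5 drops to a single bond, and C6-N2 is drawn as a double bond in the product. The varied group thus sits directly on a reacting atom, and C7 ends with four carbon neighbours: the group, C6, C5 and a ring methylene. Each product is a bicycle of two fused five-membered rings, one all carbon, the other holding sulfur and nitrogen. This second ring runs through C7, C6, N2, S1 and C5.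

No lower barrier is named where the two lie within 1.0 kcal/mol; for either member a barrier is the height above the separated molecules; the level and the medium stay the same throughout: B3LYP-D3(BJ)/def2-SVP, in the gas phase; both kinds of energy are asked on one set of geometries, optimised at B3LYP-D3(BJ)/def2-SVP, with the harmonic frequencies from there; for the free energies every molecule counts as an ideal gas at 1 atm and 298.15 K; at the saddle point the two molecules move as one: of two molecules' translation and rotation only one molecule's is left, and the free energy counts that loss where the electronic energy does not.

The isopropyl member comes to a barrier of 4.1 kcal/mol in electronic energy, the 2-pyridyl member to one of 2.1 kcal/mol, a gap of 2.0 kcal/mol with the 2-pyridyl member as the lower.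

The isopropyl member's barrier stands at 16.9 kcal/mol and the 2-pyridyl member's at 14.7 kcal/mol in free energy: the two lie 2.2 kcal/mol apart, and the 2-pyridyl member has the lower barrier.

With the change of the kind of energy the isopropyl member's barrier moves by +12.8 kcal/mol and the 2-pyridyl member's by +12.6 kcal/mol; the 2-pyridyl member's barrier less the isopropyl member's makes a gap of -2.0 kcal/mol before the change and of -2.2 kcal/mol after, a move of 0.2 kcal/mol.

Among 522 counted pairs that 364 reactions of the class form, barriers move by 13.0 kcal/mol in the median, gaps by 0.5 kcal/mol, each taken without its sign; in eight of ten pairs the gap moves by 1.0 kcal/mol at most; 284 of the pairs have a gap that is called in electronic energy: in free energy the order is kept in 229 of these, turned round in 1 and too close to call in 54; this pair is one of those counted.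

If a further pair of this class is in question, the gap in electronic energy carries over to free energy as it is, within 1.0 kcal/mol in eight cases of ten; against a gap's 0.5 kcal/mol, a barrier's own median move is 13.0 kcal/mol: twice as much or more; none of these numbers says how accurate the harmonic treatment is.

This pair's own move of the gap, 0.2 kcal/mol, lies within the 1.0 kcal/mol of eight in ten; and the order stands: the lower barrier is the 2-pyridyl member's in electronic energy and in free energy.

How often such an estimate holds was counted on some computed cases of the class; for further cases it may hold less often.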